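`Br[c:6]1o[cH:3][cH:8][cH:1]1.N#C[CH:5]=[CH2:4]`

Six atoms make up the ring in which everything happens at the saddle point: C6, C1, C8 and C3 from the furan `Brc1ccco1`, plus C4 and C5 from the alkene `C=CC#N`. With labels the whole step is `Br[c:6]1o[cH:3][cH:8][cH:1]1.N#C[CH:5]=[CH2:4]>>N#C[C@@H:5]1[C@@H:3]2O[C@@:6](Br)([CH:1]=[CH:8]2)[CH2:4]1`. Reading the drawn structures: C6 carries the bromine and sits next to the ring oxygen, C3 is the other carbon next to that oxygen, C5 carries the cyano group and C4 is the methylene end. Two bonds form, C6-C4 and C3-C5. Inside the furan, C6-C1 drops to a single bond and C8-C3 drops to a single bond, while C1-C8 rises to a double bond. On the alkene side C4-C5 drops to a single bond. The product `N#C[C@H:5]1[CH2:4][C@:6]2(Br)[CH:1]=[CH:8][C@H:3]1O2` is a bicycle with the oxygen as bridge, bromine on the bridgehead C6. The transition state in these notes is the exo one.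

Note to self on method: the saddle point and the minima on both sides were optimised at B3LYP-D3(BJ)/def2-SVP, and every other level is a single point on those structures. Convention for the energies: what follows is electronic energy at B3LYP-D3(BJ)/def2-SVP in the gas phase wherever nothing else is named, with each barrier counted from the separated molecules.

Questions to keep open while reading on. How many kcal/mol does the barrier shift when only the level changes? Which way does each shift go? What does the reaction energy come to at each level?

Shifts, going through the levels by name. Staying with the same functional and swapping the basis set, going from B3LYP-D3(BJ)/def2-SVP to B3LYP-D3(BJ)/6-31G(d)//B3LYP-D3(BJ)/def2-SVP, in electronic energy in the gas phase, lowers the barrier, counted from the separated molecules, by 1.1 kcal/mol. Next level: going from B3LYP-D3(BJ)/def2-SVP to M06-2X/6-31G(d)//B3LYP-D3(BJ)/def2-SVP, in electronic energy in the gas phase, moves the barrier, counted from the separated molecules, by 0.0 kcal/mol, which counts as about the same. Then the pair of levels sharing another functional: going from B3LYP-D3(BJ)/def2-SVP to PBE0-D3(BJ)/def2-SVP//B3LYP-D3(BJ)/def2-SVP, in electronic energy in the gas phase, lowers the barrier, counted from the separated molecules, by 3.6 kcal/mol. For its partner, going from B3LYP-D3(BJ)/def2-SVP to PBE0-D3(BJ)/def2-TZVP//B3LYP-D3(BJ)/def2-SVP, in electronic energy in the gas phase, lowers the barrier, counted from the separated molecules, by 1.4 kcal/mol. The remaining one: going from B3LYP-D3(BJ)/def2-SVP to ωB97X-D/def2-SVP//B3LYP-D3(BJ)/def2-SVP, in electronic energy in the gas phase, raises the barrier, counted from the separated molecules, by 2.6 kcal/mol.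

Now the barriers themselves, same order: with the saddle point and the minima on both sides kept as optimised at B3LYP-D3(BJ)/def2-SVP, the barrier in electronic energy above the separated molecules in the gas phase comes to 15.9 kcal/mol at B3LYP-D3(BJ)/def2-SVP, 14.8 kcal/mol at B3LYP-D3(BJ)/6-31G(d), 15.9 kcal/mol at M06-2X/6-31G(d), 12.3 kcal/mol at PBE0-D3(BJ)/def2-SVP, 14.5 kcal/mol at PBE0-D3(BJ)/def2-TZVP and 18.5 kcal/mol at ωB97X-D/def2-SVP.

Reaction energies get their own paragraph. At the geometry's own level the calculation has a -11.4 kcal/mol reaction energy in electronic energy between the separate, relaxed molecules of the two sides at B3LYP-D3(BJ)/def2-SVP in the gas phase. With the other basis set comes a -14.1 kcal/mol reaction energy in electronic energy between the separate, relaxed molecules of the two sides at B3LYP-D3(BJ)/6-31G(d)//B3LYP-D3(BJ)/def2-SVP in the gas phase. The next single points yield a -18.3 kcal/mol reaction energy in electronic energy between the separate, relaxed molecules of the two sides at M06-2X/6-31G(d)//B3LYP-D3(BJ)/def2-SVP in the gas phase. After that I have a -20.1 kcal/mol reaction energy in electronic energy between the separate, relaxed molecules of the two sides at PBE0-D3(BJ)/def2-SVP//B3LYP-D3(BJ)/def2-SVP in the gas phase, and then a -17.8 kcal/mol reaction energy in electronic energy between the separate, relaxed molecules of the two sides at PBE0-D3(BJ)/def2-TZVP//B3LYP-D3(BJ)/def2-SVP in the gas phase. The entry that closes the set is a -16.7 kcal/mol reaction energy in electronic energy between the separate, relaxed molecules of the two sides at ωB97X-D/def2-SVP//B3LYP-D3(BJ)/def2-SVP in the gas phase.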